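Let us start with what sits on and next to the reacting atoms in this reaction: `FC(F)(F)c1cccc([C:2]2=[CH:4][CH2:7][C:1](=[O:3])[CH2:6]2)c1>>[O+:3]#[C-:1].FC(F)(F)c1cccc([C:2]([CH:4]=[CH2:7])=[CH2:6])c1`. What stands on the left? A ketone with a five-membered ring, `O=C1CC=C(c2cccc(C(F)(F)F)c2)C1`. What stands on the right? Carbon monoxide, `[C-]#[O+]`, and the diene `C=CC(=C)c1cccc(C(F)(F)F)c1`. As drawn, from left to right, this step is a cheletropic loss of carbon monoxide from a cyclic ketone to a diene.

Now walk round the ring with me, beginning at the carbonyl carbon, C1. It carries the oxygen O3 and no hydrogen, and its two ring neighbours are C6 and C7. Both of these are methylene carbons, each with two hydrogens. C6 is joined to C2, and C7 is joined to C4. Between C2 and C4 lies the one double bond of the ring. C4 carries a single hydrogen. And C2? It carries no hydrogen at all. Its substituent is a benzene ring, and on that benzene ring a trifluoromethyl group stands meta to the bond to C2. So the only substituent on the carbon frame of the ring stands on C2, and it is directly bonded to neither C6 nor C4 by anything but C2 itself.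

What has to change? C7-C1 breaks and C6-C1 breaks, both in the same step. C1 thus leaves the ring with O3 still attached, and no new bond forms between atoms that were apart. The four carbons that remain, C6, C2, C4 and C7, stay linked as an open chain.

What becomes of the bonds in that chain? C4-C2, the double bond of the ring, drops to a single bond. C7-C4 rises to a double bond. C2-C6 rises to a double bond. The departing fragment changes as well: C1-O3, a double bond in the ketone, is drawn as a triple bond in carbon monoxide. Look at the diene now. C6 and C7 are its two methylene ends, C4 keeps its hydrogen, and C2 keeps the benzene ring with the trifluoromethyl group. The benzene ring and the trifluoromethyl group have no bond among those that change.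

Energies are electronic, at B3LYP-D3(BJ)/def2-SVP in the gas phase, counted from the minimum at the reactant end of the path; how far a bond has come means the share made of its change in Wiberg bond order between the path's two ends. 54.6 kcal/mol up to the saddle point, +31.2 kcal/mol from end to end of the path. At the saddle point C7-C1 measures 2.18 Å (bond order 0.38) and C6-C1 measures 2.07 Å (bond order 0.44). 58%: so far, on the mean, the two breaking bonds have come at the saddle point; over 333 steps of the class, computed alike, the median is 58%, and the middle eight tenths run from 56% to 60%: this step lies inside that span. Cut in two at their median reaction energy, +28.4 kcal/mol, these steps stand so: the less uphill half has its saddle points at a median of 57%, the other half at 58%: within a point of each other: in this class the two halves do not part; this step is of the more uphill half. From class to class: of the 87 classes computed alike, the third whose median reaction energies are the most downhill (-107.9 kcal/mol to -31.5 kcal/mol) has its classes' saddle points at a median of 27%, the middle third 39%, the third at the uphill end (-9.5 kcal/mol to +39.7 kcal/mol) 51%; this step's class, at +28.4 kcal/mol, is of the last third; for related steps textbooks know this direction, the more downhill the earlier the saddle point, as the Hammond postulate. In this step's class the bonds have come within 2 points of the class's median in eight of ten or more of the steps: so much to allow for on a next step of the class. For steps of this kind the more reliable ωB97M-V/def2-TZVP puts the reaction energy about 4 kcal/mol lower than B3LYP-D3(BJ)/def2-SVP does, which would make it about +27 kcal/mol for this step. At ωB97M-V/def2-TZVP the median reaction energy for this step's class would be about +24 kcal/mol in place of +28.4 kcal/mol.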